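`Clc1cccc([C:2]#[N+:4][O-:6])c1.C[C:7]#[CH:3]>>C[c:7]1[o:6][n:4][c:2](-c2cccc(Cl)c2)[cH:3]1`

`Clc1cccc([C:2]#[N+:4][O-:6])c1.CO[C:7]#[CH:3]>>CO[c:7]1[o:6][n:4][c:2](-c2cccc(Cl)c2)[cH:3]1`

Each of the two reactions drawn here, read from left to right, is a 1,3-dipolar cycloaddition of a nitrile oxide to an alkyne.

The single change: the methyl member has a methyl group on C7 of the alkyne, and the methoxy member has a methoxy group on that same atom, attached through its oxygen. The rest of the drawing is shared. Both members use one nitrile oxide: C2 is triple-bonded to N4, N4 carries a formal plus charge, and O6 on N4 carries a formal minus charge. C2 also bears a benzene ring with a chlorine meta to it. Each alkyne is terminal, with a C3-C7 triple bond and one hydrogen on C3.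

Two bonds form, C2-C3 and O6-C7, and no bond breaks as drawn. C2-N4 and C3-C7, both triple in the reactants, drop to double bonds in the ring. The changed group sits on C7, one end of the new O6-C7 bond. Each product is an isoxazole, a ring of five atoms running O6, N4, C2, C3, C7 and back to O6. In it, C2 bears the chlorophenyl ring, C3 keeps its hydrogen and C7 keeps the group that differs.

The two barriers have the same kind of zero: the separated molecules; two barriers that lie 1.0 kcal/mol or less apart count as too close to call; the energies in both media rest on the geometries optimised in the gas phase; the numbers compared are electronic energies at B3LYP-D3(BJ)/def2-SVP.

For the methyl member the barrier in the gas phase is 10.4 kcal/mol, for the methoxy member it is 7.9 kcal/mol: the methoxy member has the lower barrier, by 2.5 kcal/mol.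

In a conductor-like polarizable continuum model of acetonitrile, the methyl member has a barrier of 12.4 kcal/mol and the methoxy member one of 10.4 kcal/mol, a gap of 2.0 kcal/mol with the methoxy member as the lower.

From the gas phase to the conductor-like model of acetonitrile the methyl member's barrier moves by +2.0 kcal/mol and the methoxy member's by +2.5 kcal/mol; the gap between the two, counted as the methoxy member's barrier less the methyl member's, changes from -2.5 kcal/mol to -2.0 kcal/mol, by 0.5 kcal/mol.

Taking the counted pairs of the class together, 244 pairs of 171 reactions, the median size of a barrier's move is 2.0 kcal/mol, that of a gap's move 0.4 kcal/mol; 0.9 kcal/mol or less is the move of eight gaps in ten; of the 130 pairs whose gap is called in the gas phase, the order in the conductor-like model of acetonitrile is the same in 107, the reverse in none and too close to call in 23; the class's count takes in this pair too.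

Turning to a further pair of the class, the gap in the gas phase stands for the gap in the conductor-like model of acetonitrile, give or take 0.9 kcal/mol in eight cases of ten; against a gap's 0.4 kcal/mol, a barrier's own median move is 2.0 kcal/mol: twice as much or more; these numbers are on the change of medium alone, not on how true the continuum model is.

The gap of this pair moves by 0.5 kcal/mol, which lies within the 0.9 kcal/mol that covers eight cases of ten; and the order stands: the lower barrier is the methoxy member's in the gas phase and in the conductor-like model of acetonitrile.

How often such an estimate holds was counted on some computed cases of the class; for further cases it may hold less often.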